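`c1([c:1](cc(cc1)C(NC1CCC1)=O)[NH:2][C:5]([CH2:4]C)=[O:6])OC`, compound P, opens at a methoxy group on a benzene ring. The ring position opposite that group holds a carboxamide whose nitrogen carries a cyclobutyl ring, and the ring carbon beside the methoxy group is C1, which holds N2. The source of both energies and geometries is OrbMol v2, a neural network potential. N2 also holds H2 and C5, while C5 carries O6 and the ethyl group that begins at C4. The moving part thus joins a propanoyl unit to an aryl nitrogen, with the methoxy group one ring position away from C1. In the first minimum C1 of compound P stands on the side of O6, and in the second minimum H2 does. C5-N2 of compound P is 1.37 Å in the first minimum, 1.45 Å in the transition structure and 1.38 Å in the second minimum. A turn about C4-C5 of compound P comes with the motion, and the group joined through N2-C1 of compound P turns as well. In each the step is a turn about the bond from carbon to nitrogen in an N-aryl amide.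

`[C@]1(C(C)C)([C:9](=[O:10])[NH:7][c:11]2sc(C(F)(F)F)nn2)CC1(Cl)Cl`, compound Q, starts from an isopropyl group on a cyclopropane ring. Another carbon of that ring carries two chlorine atoms, and the carbon holding the isopropyl group also holds C9, which bears O10 and N7. N7 holds H7 and C11, a carbon of a thiadiazole ring; C11 has a ring nitrogen and the ring sulfur as neighbours, and the far ring carbon bears a trifluoromethyl group. In the first minimum C11 of compound Q stands on the side of O10, and in the second minimum H7 does. C9-N7 of compound Q moves from 1.37 Å through 1.43 Å at the saddle point to 1.40 Å. A turn about N7-C11 of compound Q comes with the motion. A single transition state was computed for each molecule, and more may exist.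

`c1(-c2[c:14]([NH:16][C:12](C)=[O:15])ncnc2N2CCC[C@H](C2)NC(=O)c2cc(C(F)(F)F)ccc2)ccccc1`, compound R, begins at a trifluoromethyl group on a benzene ring. That ring leads through a carboxamide to a piperidine ring, whose nitrogen sits on a pyrimidine ring. The next pyrimidine carbon bears a phenyl ring, and the one after it is C14, flanked by that phenyl-bearing carbon and a ring nitrogen. C14 holds N16, N16 holds H16 and C12, and C12 carries O15 and a methyl group. The side of O15 of compound R is held by H16 in the first minimum and by C14 in the second minimum. C12-N16 of compound R is 1.40 Å in the first minimum, 1.46 Å in the transition state and 1.40 Å in the second minimum. N16-C14 of compound R turns as well on the way. The molecules differ in more than the groups beside the axis.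

How do the barriers of these three amides rank? Numbers mean gas-phase electronic energy, counted from the first minimum. The calculation returns a 17.0 kcal/mol barrier for compound P. One starting conformer of each molecule was followed. The same search gives a 22.3 kcal/mol barrier for compound Q, and the end of compound Q lies 9.2 kcal/mol above the start. The acetyl amide on the pyrimidine ring has a barrier of 11.8 kcal/mol for compound R. The second minimum of compound P sits 4.5 kcal/mol above the first. OrbMol v2 approximates ωB97M-V in def2-TZVPD. Counted from the start, the final form of compound R is 5.5 kcal/mol higher. Ranked by rising barrier: compound R, compound P, compound Q.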